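The ring in which the bonds change holds six atoms at the saddle point, in the chair shape, and the reaction as drawn supplies them: `CC(C)(C)[C:2](=[CH2:1])[CH2:5][O:3][C:8](C(F)(F)F)=[NH:4]>>CC(C)(C)[C:2]([CH2:1][NH:4][C:8](C(F)(F)F)=[O:3])=[CH2:5]`. The step drawn here, read from left to right, is a [3,3]-sigmatropic rearrangement of an allylic imidate to an amide (the Overman type). In the reactant, C2 carries a tert-butyl group and is joined by a double bond to the methylene carbon C1 and by a single bond to a second methylene carbon, C5. C5 is bonded to O3, and O3 to C8. C8 bears a trifluoromethyl group and is joined by a double bond to N4, which carries one hydrogen. C1 and N4 stand at the two ends of this chain of six atoms, and C5 and O3 stand at its middle. N4-C1 forms and O3-C5 breaks. C8-O3 rises to a double bond, C5-C2 rises to a double bond, N4-C8 drops to a single bond and C2-C1 drops to a single bond. In the product, N4 bears C1, C8 and one hydrogen, C8 bears the carbonyl oxygen O3 and the trifluoromethyl group, and C2 bears the terminal methylene C5, along with C1 and the tert-butyl group. In this class one molecule passes through the saddle point; level, geometries and harmonic frequencies: B3LYP-D3(BJ)/def2-SVP, gas phase; both barriers count from the reactant at its lowest located minimum. A barrier with zero-point energy is the electronic barrier plus the change in the energy that vibrations retain at absolute zero. In electronic energy the barrier is 31.5 kcal/mol, with zero-point energy 30.1 kcal/mol: this step's correction comes to -1.4 kcal/mol. 226 steps of the class are counted: their median correction is -1.2 kcal/mol, and four of five run from -1.7 kcal/mol to -0.9 kcal/mol; this step's correction lies inside that range. The rule to carry over: electronic barrier less 1.2 kcal/mol gives the barrier with zero-point energy, within 0.5 kcal/mol for at least four in five counted steps. Tried on this step: 31.5 kcal/mol with 1.2 kcal/mol taken off comes to 30.3 kcal/mol; the calculation gives 30.1 kcal/mol: 0.2 kcal/mol off, inside the margin.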